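The bonds to be made in `COC(=O)[N-:7][N+:6](C)=[CH2:2].CC[C:8]#[C:5]C>>CC[C:8]1=[C:5](C)[N:7](C(=O)OC)[N:6](C)[CH2:2]1` are C2-C8 and N7-C5; none is broken outright, and C2-N6 and C8-C5 are the two that change order. As drawn, from left to right, this step is a 1,3-dipolar cycloaddition of an azomethine imine to an alkyne.

The azomethine imine `[CH2:2]=[N+:6](C)[N-:7]C(=O)OC` offers three reacting atoms in an open chain: C2, N6 and N7. C2 is a methylene end with two hydrogens, and it is double-bonded to N6. N6 carries a methyl group and the formal positive charge. N7 is joined to N6 by a single bond and carries the formal negative charge. N7 also bears a methoxycarbonyl group, attached through its carbonyl carbon.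

The partner `C[C:5]#[C:8]CC` is an internal alkyne, with neither C5 nor C8 bearing hydrogen. C5 carries a methyl group and C8 an ethyl group, so the two ends of the triple bond differ, and two orientations of the partners can be drawn. The orientation drawn here pairs the methylene end C2 with the ethyl-bearing C8, and N7 with the methyl-bearing C5.

The product `CC[C:8]1=[C:5](C)[N:7](C(=O)OC)[N:6](C)[CH2:2]1` contains a new five-membered ring made of C2, C8, C5, N7 and N6. C2-N6 drops to a single bond, and C8-C5, a triple bond in the alkyne, is a double bond within this ring. Both nitrogens are neutral as drawn in the product, and C2 is a ring methylene.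

Counted from the separated molecules: electronic energies, gas phase, geometries from B3LYP-D3(BJ)/def2-SVP throughout. From M06-2X/def2-TZVP to ωB97M-V/def2-TZVP this step's barrier goes from 10.0 kcal/mol to 8.4 kcal/mol: by -1.6 kcal/mol. Eight of ten of the 53 steps of its class computed alike show a move between -1.3 kcal/mol and -0.4 kcal/mol, with a median of -0.8 kcal/mol: this step lies under the lower end of that span. For a next step of this class computed alike: add the class's median to the barrier at M06-2X/def2-TZVP and allow for 0.5 kcal/mol: in eight of ten or more of these steps the sum lay that near the barrier at ωB97M-V/def2-TZVP. For this step the sum did not come within the allowance: 9.2 kcal/mol, 0.8 kcal/mol from its barrier at ωB97M-V/def2-TZVP; taken as it is, the barrier at M06-2X/def2-TZVP misses that at ωB97M-V/def2-TZVP by 1.6 kcal/mol; this step is one of the 53 steps counted.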